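`CO[C@@H:6]1[C:8](=O)[CH:9]=[C:7]1c1ccc(Cl)cc1>>CO/[CH:6]=[C:7](/c1ccc(Cl)cc1)[CH:9]=[C:8]=O`

`CO[C@@H:6]1[C:8](=O)[CH:9]=[C:7]1C1CC1>>CO/[CH:6]=[C:7](/C1CC1)[CH:9]=[C:8]=O`

The pair shown is made of two reactions of a single class: from left to right as drawn, an electrocyclic ring opening of a cyclobutenone to a vinylketene each time.

Single change between the two: C7 carries a 4-chlorophenyl group in the 4-chlorophenyl member and a cyclopropyl group in the cyclopropyl member. Left-hand side, both members: a four-membered ring running C6, C8, C9, C7 and back to C6. C6 is the ring carbon with the methoxy group, C8 is the ring carbonyl carbon, and C9 and C7 share the ring double bond. Right-hand side, both members: those four atoms form an open chain in the order C6, C7, C9, C8, with the methoxy group at the C6 end and the oxygen at the C8 end. What changes, told once for both: C8-C6 breaks. C7-C6 rises to a double bond. C8-C9 rises to a double bond, and C8 now has two double bonds, one to C9 and one to its oxygen. C9-C7 drops to a single bond. Now the group. On the left it stands directly on C7, a ring atom whose bonds change, next to C6, which carries the C8-C6 bond. On the right it stands directly on C7 again, now a chain atom with its double bond to C6 and its single bond to C9.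

Both reaction energies are defined alike: the difference between the reactant and the product, each at its lowest located minimum, with the left-hand side subtracted; the reaction energies compared are electronic ones, for the gas phase; structures are not part of the comparison: reactants and products are those optimised at B3LYP-D3(BJ)/def2-SVP for both levels; reaction energies are ranked with their signs, the more negative being the lower, and not ranked at 1.0 kcal/mol or less apart.

At B3LYP-D3(BJ)/def2-SVP the 4-chlorophenyl member shows a reaction energy of -3.4 kcal/mol, the cyclopropyl member one of -4.7 kcal/mol: the cyclopropyl member is lower in reaction energy by 1.3 kcal/mol.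

Taken at ωB97M-V/def2-TZVP, the reaction energy is -1.1 kcal/mol in the 4-chlorophenyl member's case and -1.7 kcal/mol in the cyclopropyl member's: a difference of 0.6 kcal/mol, too close to call.

On paper, the cyclopropyl member's reaction forwards and the 4-chlorophenyl member's backwards add up to an exchange, whose energy is the cyclopropyl member's reaction energy less the 4-chlorophenyl member's.

The step from B3LYP-D3(BJ)/def2-SVP to ωB97M-V/def2-TZVP changes the reaction energy of the 4-chlorophenyl member by +2.3 kcal/mol and that of the cyclopropyl member by +3.0 kcal/mol; that takes the difference from -1.3 kcal/mol to -0.6 kcal/mol: a change of 0.7 kcal/mol.

From 307 reactions of this class 350 pairs were formed and counted: a reaction energy shifts by 2.2 kcal/mol in the median, a difference by 0.8 kcal/mol (sizes only); eight in ten differences change by 1.4 kcal/mol at most; 259 pairs can be ranked at B3LYP-D3(BJ)/def2-SVP, and at ωB97M-V/def2-TZVP the ranking is unchanged in 214, reversed in none and lost, as too close, in 45; that count includes this pair.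

Given a further pair from this class, the difference at ωB97M-V/def2-TZVP can be put equal to the one at B3LYP-D3(BJ)/def2-SVP, a rule that is off by 1.4 kcal/mol or less eight times out of ten; the lower member stays the lower in 214 of 259 pairs that can be ranked; the 0.8 kcal/mol of a difference compares with 2.2 kcal/mol for a reaction energy on its own: at least double; what is measured is the change of level, not the error of either level.

Carried over unchanged, this pair's difference would be off by 0.7 kcal/mol, within the 1.4 kcal/mol allowed; the ranking that can be given at B3LYP-D3(BJ)/def2-SVP, with the cyclopropyl member lower, is too close to call at ωB97M-V/def2-TZVP.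

How often such an estimate holds was counted on some computed cases of the class; for further cases it may hold less often.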